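`CC(C)O[C@H:4]1[CH:8]=[C:7](C(F)(F)F)[O:5]1`

On C4, the saturated ring carbon of the reactant in `CC(C)O[C@H:4]1[CH:8]=[C:7](C(F)(F)F)[O:5]1>>CC(C)O/[CH:4]=[CH:8]/[C:7](C(F)(F)F)=[O:5]`, sit an isopropoxy group, attached through its oxygen, and one hydrogen. The ring neighbours of C4 are O5 and C8. C8 bears one hydrogen and is joined by the ring double bond to C7, and C7 carries the trifluoromethyl group and closes the ring through O5. The reactant is a neutral molecule with a four-membered ring of three carbon atoms and one oxygen atom, and a carbon-carbon double bond inside that ring. C4 is its one stereogenic centre as drawn. One bond breaks in this step: O5-C4 breaks, and the ring opens. In the same step, C7-C8 drops to a single bond, O5-C7 rises to a double bond, the ketone carbonyl of the open-chain product, and C8-C4 rises to a double bond, drawn in the (E) form.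

For this reaction's class there is a card (the numbers of one class's reactions, counted together), made from 54 reactions that we computed ourselves; as drawn, each is a four-electron ring opening of a 2H-oxete; these reactions all start from a 2H-oxete with a group at position 2, the saturated carbon, a 3-methyl or 4-methyl-2H-oxete with a group at position 2, a 2-methyl-2H-oxete with a group at position 3 or 4, or a 2H-oxete with a trifluoromethyl group at position 4 and a group at position 2; where a reaction has more than one path, the card counts the one that forms the new stereogenic double bond in the (E) form. The setting: electronic energy, ωB97M-V/def2-TZVP//B3LYP-D3(BJ)/def2-SVP, the gas phase; a barrier is measured from the minimum at the reactant end of the path. The barriers on the card centre on a median of 21.2 kcal/mol and, for eight of ten, stay between 15.2 kcal/mol and 27.5 kcal/mol. The card's test on itself: each member is left out in turn and given the median of the others; the mean absolute error is 3.9 kcal/mol, and 31% of the estimates lie within two kcal/mol. Made without this reaction, the estimate is 21.3 kcal/mol. The barrier that the calculation finds for this reaction is 9.4 kcal/mol. The range of eight in ten of the card's barriers has this one under its lower end. The estimate stands 11.9 kcal/mol too high, which is larger than the 3.9 kcal/mol that the card errs by on the mean. At the saddle point, in eight of ten of the card's reactions O5-C4 measures between 1.96 Å and 2.01 Å; the card's estimate is 1.98 Å, the calculated length 2.00 Å.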